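On seeing `[H]/N=[C:8](/C)[N:9](N)[C:7](=O)[N:3](C)C`, the forecaster thought of an exchange among four atoms. Read off the drawn structures, the changes are these: N3-C8 forms, N9-C8 breaks and N3-C7 breaks. The products are `[H]/N=[C:8](/C)[N:3](C)C` and `N[N:9]=[C:7]=O`. The reacting atoms N3, C7, N9 and C8 make up a ring of four atoms at the transition state.

How high did the barrier look from the structures alone? The forecaster reasoned that so small a ring would give poor orbital overlap. It reasoned that the lone pair on N3 would have to give up its conjugation with the carbonyl group to turn toward C8. The forecaster judged C8 to be a moderate electrophile that should be stabilised by donation from N9. Some relief was expected from attack of the N3 lone pair on the antibonding pi orbital at C8, and from the cumulated system that would develop in the isocyanate. The forecaster concluded that the climb should be a demanding one.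

What was expected of the two breaking bonds? The forecaster argued that the attack of N3 on C8 should be coupled mainly with cleavage of N3-C7, and that this bond would stretch strongly. It thought that C8 could take a tetrahedral-like arrangement bearing both nitrogens. N9-C8 was therefore expected to show only moderate elongation. Weighing one strongly stretched bond against one that should hardly be stretched, the forecaster pictured a central transition state.

Bond orders (Wiberg, IAO basis) and IAO charges are ours, at B3LYP-D3(BJ)/def2-SVP on the geometries of the RGD1 data set. The saddle point and the energies are that set's own: electronic energies at B3LYP-D3/TZVP in the gas phase, each side as the set optimised it, each molecule on its own. The set assigned the saddle point to this reaction with a trained classifier, and it reports no path followed from it at a DFT level.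

How long are the bonds of the ring at the saddle point? The optimised structure has an N3-C8 distance of 1.80 Å at the transition state. Next to it stands an N9-C8 distance of 1.95 Å. On this bond, the forecast of 1.56 Å for N9-C8 is 0.39 Å shorter than the calculated value. The other breaking bond shows an N3-C7 distance of 1.51 Å. The forecast of 2.05 Å for N3-C7 is 0.54 Å longer than the calculated value. Side by side, N9-C8 at the transition state, 1.95 Å, is longer than N3-C7, 1.51 Å.

What do the bond orders say? The bond order of N3-C7 at the transition state, 0.81, is larger than that of N9-C8, 0.39. The new bond comes with an N3-C8 bond order of 0.55 at the transition state, and the bond inside the departing isocyanate with an N9-C7 bond order of 1.41.

How far has each bond come? N9-C8 has made 65% of its change in bond order, and N3-C7 has made 31% of its change in bond order. N3-C8 has made 47% of its change in bond order. On average the three forming and breaking bonds stand at 47% of their change in bond order. Concerning the look of the transition state, the blind forecast that the transition state would be central holds: the saddle point is central.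

What of the energies? The two products lie at a reaction energy that comes to 25.8 kcal/mol. For the way back there is a 24.8 kcal/mol reverse barrier above the separate products. In the forward direction the calculation finds a barrier above the reactant that comes to 50.5 kcal/mol. As to its height, the blind forecast of 47.0 kcal/mol for the barrier lies 3.5 kcal/mol under the calculated value.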